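`C[C:3](C)=[CH:6]N.C[CH2:5][CH:7]=O`

Four atoms make up the ring in which the bonds change: C3, C6, C7 and C5. What goes in and what comes out has to be settled next. The reaction as drawn is `C[C:3](C)=[CH:6]N.C[CH2:5][CH:7]=O>>C[C:3](C)([C@H:6](N)[CH:7]=O)[CH2:5]C`.

One molecule, `C[C:3](C)=[CH:6]N`, carries a carbon-carbon double bond between C3 and C6. C3 bears two methyl groups, and C6 bears the amino group and one hydrogen. The other molecule, `C[CH2:5][CH:7]=O`, is an aldehyde: C7 is the carbonyl carbon, and it is joined to C5, a methylene carbon that carries a methyl group. In the product, `C[CH2:5][C:3](C)(C)[C@H:6](N)[CH:7]=O`, C3 holds its two methyl groups, an ethyl group attached through C5, and C6. C6 holds the amino group and the formyl group built on C7.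

Reading the two ends against each other gives the list of changes. Two bonds form, C5-C3 and C7-C6. One bond breaks, C5-C7. C3-C6 drops to a single bond. C5 and C7 are neighbours in one molecule, C3 and C6 in the other, and the two new links run across between the molecules, so the ring of four closes through C5-C3 and C7-C6.

A drawing of the two ends leaves the rest open, and a sceptic wants it settled. How high is the climb across this ring? Where along the path does the transition state lie? And do the bonds change together or one after the other?

Two conventions come ahead of any number. Energies are given in electronic energy at B3LYP-D3(BJ)/def2-SVP in the gas phase, unless something else is named, and a barrier is counted from the complex of the two partners. Bond orders are Wiberg bond orders in the IAO basis and charges are IAO charges.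

The place to begin is the opening of the stretch in which the bonds change. There the things to inspect are the gap between C5 and C3, the gap between C7 and C6, and the C5-C7 bond of the aldehyde. 2% into the stretch of the path in which the bonds change, the electronic energy at B3LYP-D3(BJ)/def2-SVP in the gas phase stands at 18.0 kcal/mol above the complex of the two partners; C5-C3 is 2.65 Å long (bond order 0.01), C7-C6 is 2.27 Å long (0.13), C5-C7 is 1.52 Å long (0.97).

The next thing to locate is the top of the climb. Where on the stretch does it come? The transition state comes at 51% of the stretch of the path in which the bonds change, and judged by how far the bond changes have come, the transition state is central.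

How high is that top? The climb comes out as a barrier in electronic energy above the complex of the two partners at B3LYP-D3(BJ)/def2-SVP in the gas phase that comes to 66.4 kcal/mol. Beside it stands a barrier in electronic energy above the complex of the two partners at ωB97M-V/def2-TZVP//B3LYP-D3(BJ)/def2-SVP in the gas phase that comes to 67.9 kcal/mol.

A height alone leaves open what the atoms are doing up there. What does the ring look like at the top? The same three contacts are the test. 51% into the stretch of the path in which the bonds change, the electronic energy at B3LYP-D3(BJ)/def2-SVP in the gas phase stands at 66.4 kcal/mol above the complex of the two partners; C5-C3 is 2.38 Å long (bond order 0.27), C7-C6 is 1.60 Å long (0.80), C5-C7 is 1.98 Å long (0.52).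

Which of the two new bonds has come further at this point? At the transition state, C5-C3 is less advanced than C7-C6. And how does the bond that breaks compare with the new bond on C6? At the transition state, C7-C6 is further along than C5-C7.

That leaves the sequence over the whole stretch. Does the path divide into stages? Along the path the bonds change in one stage. Do the bonds then move as one? Along the path C7-C6 changes before C5-C3. Along the path C5-C7 lags behind C7-C6.

One position remains to inspect, at the far side of the stretch, with the same three contacts in view. 99% into the stretch of the path in which the bonds change, the electronic energy at B3LYP-D3(BJ)/def2-SVP in the gas phase stands at 31.5 kcal/mol above the complex of the two partners; C5-C3 is 1.88 Å long (bond order 0.87), C7-C6 is 1.50 Å long (0.96), C5-C7 is 2.49 Å long (0.04). At 99% of that stretch the path is not yet at its end: the energy there lies 40.4 kcal/mol above the minimum at the product end of the path. The path as a whole has a -8.9 kcal/mol reaction energy in electronic energy between the minima at the two ends of the path at B3LYP-D3(BJ)/def2-SVP in the gas phase.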